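I start with the drawn ketone, `[O:1]=[C:3]1[C@H:4]2CC[C@@H:8]1[CH:7]=[C:2]2c1cccnc1`. C3 carries O1 and bridges C4 and C8. C2 bears a pyridine ring and is bonded to C4. C7 is the alkene partner of C2, and C7 is also bonded to C8. A chain of two methylene groups links C4 and C8 as well.

Now the step. The products are carbon monoxide, `[C-:3]#[O+:1]`, and `[CH:8]1=[CH:7][C:2](c2cccnc2)=[CH:4]CC1`. I read the changes one bond at a time. C8-C3 breaks. C4-C3 breaks. C8-C7 rises to a double bond. C2-C4 rises to a double bond. C7-C2 drops to a single bond. C3-O1 rises to a triple bond, and C3 leaves with O1 as carbon monoxide. The pyridine ring stays on C2, and the six-membered ring of the product keeps both methylene groups.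

So I have one saddle point to deal with. How high is it? Which number do I call its barrier? What happens to that number when I change the kind of energy? And where does the count begin?

I fix my convention now: unless something else is named, an energy here is an electronic energy at ωB97M-V/def2-TZVP on geometries from B3LYP-D3(BJ)/def2-SVP in the gas phase, and a barrier is counted from the reactant at its lowest located minimum. The bare climb is my anchor, and the calculation gives this step a barrier in electronic energy above the reactant at its lowest located minimum at ωB97M-V/def2-TZVP//B3LYP-D3(BJ)/def2-SVP in the gas phase that comes to 38.0 kcal/mol.

I take the kinds of energy in turn. Zero-point energy is the next one. With it, the step has a barrier in electronic energy with zero-point energy above the reactant at its lowest located minimum at ωB97M-V/def2-TZVP//B3LYP-D3(BJ)/def2-SVP in the gas phase that comes to 35.5 kcal/mol. Going from electronic energy to electronic energy with zero-point energy at B3LYP-D3(BJ)/def2-SVP in the gas phase lowers the barrier, counted from the reactant at its lowest located minimum, by 2.5 kcal/mol.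

Enthalpy comes next, and here I write down a barrier in enthalpy above the reactant at its lowest located minimum at ωB97M-V/def2-TZVP//B3LYP-D3(BJ)/def2-SVP in the gas phase that comes to 36.0 kcal/mol.

Then free energy, taking the harmonic form at once. The step carries a barrier in free energy (harmonic, 1 atm) above the reactant at its lowest located minimum at ωB97M-V/def2-TZVP//B3LYP-D3(BJ)/def2-SVP in the gas phase that comes to 34.8 kcal/mol. Going from electronic energy to free energy (harmonic, 1 atm) at B3LYP-D3(BJ)/def2-SVP in the gas phase lowers the barrier, counted from the reactant at its lowest located minimum, by 3.2 kcal/mol.

Now the low modes. The treatment after Grimme places the entropy of each vibration between that of a harmonic oscillator and that of a free rotor, closer to the rotor the softer the vibration, while zero-point energy and enthalpy stay harmonic. With this treatment I note a barrier in free energy (low modes after Grimme, 1 atm) above the reactant at its lowest located minimum at ωB97M-V/def2-TZVP//B3LYP-D3(BJ)/def2-SVP in the gas phase that comes to 34.9 kcal/mol.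

One change remains among the kinds, the standard state. The harmonic treatment gives a barrier in free energy (harmonic, 1 M) above the reactant at its lowest located minimum at ωB97M-V/def2-TZVP//B3LYP-D3(BJ)/def2-SVP in the gas phase that comes to 34.8 kcal/mol. The treatment after Grimme gives a barrier in free energy (low modes after Grimme, 1 M) above the reactant at its lowest located minimum at ωB97M-V/def2-TZVP//B3LYP-D3(BJ)/def2-SVP in the gas phase that comes to 34.9 kcal/mol.

Now the starting point. This step begins from one molecule, so there is no pair of partners to separate. I have counted so far from the zero named in my convention. The other start is the minimum at the reactant end of the path, and I place there a barrier in electronic energy above the minimum at the reactant end of the path at ωB97M-V/def2-TZVP//B3LYP-D3(BJ)/def2-SVP in the gas phase that comes to 38.0 kcal/mol.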